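I start at the reactant end, with the two partners as drawn. Here is the reaction: `CC(=O)[N-:1][N+:7](C)=[CH2:6].Brc1ccc([C:3]#[CH:8])cc1>>CC(=O)[N:1]1[N:7](C)[CH2:6][CH:8]=[C:3]1c1ccc(Br)cc1`. As drawn, from left to right, this step is a 1,3-dipolar cycloaddition of an azomethine imine to an alkyne.

I read the left side atom by atom. N1 carries the negative charge and the acetyl group. N7 carries the positive charge and a methyl group. N7 is joined to N1 on one side and to C6 on the other, and C6 is a methylene end held to N7 by a double bond. In the second partner, C3 bears the bromophenyl ring. C8 is the terminal carbon of the triple bond and carries one hydrogen. That is the left side done.

Now the right side. The drawing pairs C6 with C8 and N1 with C3. So C6-C8 forms and N1-C3 forms. Those are the two new bonds. C6-N7 drops to a single bond. C8-C3 is triple on the left side and double on the right side. Three atoms in a row, N1, N7 and C6, meet two atoms, C3 and C8.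

The product holds a five-membered ring. Both formal charges are gone there. The acetyl group, the methyl group and the bromophenyl ring stay as they are in the drawing. I commit to that reading and move on.

I fix my terms now. Unless something else is named, an energy here is an electronic energy at B3LYP-D3(BJ)/def2-SVP in the gas phase and a barrier is counted from the complex of the two partners. Bond orders are Wiberg bond orders in the IAO basis.

I walk the path from the reactant end. Where does the transition state lie? The transition state comes at 27% of the stretch of the path in which the bonds change. I look at C6-C8 and N1-C3 there. 27% into the stretch of the path in which the bonds change, the electronic energy at B3LYP-D3(BJ)/def2-SVP in the gas phase stands at 11.5 kcal/mol above the complex of the two partners; C6-C8 is 2.14 Å long (bond order 0.34), N1-C3 is 2.58 Å long (0.15). The climb comes out as a barrier of 11.5 kcal/mol above the complex of the two partners, in electronic energy at B3LYP-D3(BJ)/def2-SVP in the gas phase. Beside it stands a barrier of 15.7 kcal/mol above the complex of the two partners, in electronic energy at ωB97M-V/def2-TZVP//B3LYP-D3(BJ)/def2-SVP in the gas phase.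

Is this transition state early or late? Early or late is judged here by the bond orders: on average the two forming bonds have come 24% of their way at the transition state (early under 40%, late over 60%), which makes it early; the place on the way, in per cent of the stretch, is a second measure.

Next, the two new bonds against each other. Do C6-C8 and N1-C3 change together, or one after the other? Along the path N1-C3 lags behind C6-C8. At what place on the stretch is C6-C8 half changed? C6-C8 is half changed at 34% of the stretch of the path in which the bonds change. And N1-C3? N1-C3 is half changed at 69% of that stretch. Along the path the bonds change in one stage.

I move on along the path. Then I look at C6-C8 and N1-C3 again. 99% into the stretch of the path in which the bonds change, the electronic energy at B3LYP-D3(BJ)/def2-SVP in the gas phase stands at 38.1 kcal/mol below the complex of the two partners; C6-C8 is 1.52 Å long (bond order 1.00), N1-C3 is 1.55 Å long (0.96). Still, at 99% of that stretch the path is not yet at its end: the energy there lies 15.2 kcal/mol above the minimum at the product end of the path. The calculation gives a -53.3 kcal/mol reaction energy between the minima at the two ends of the path, in electronic energy at B3LYP-D3(BJ)/def2-SVP in the gas phase.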